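I begin with what the forecaster could see. It had the two reactants, `O[NH:7][CH3:1]` and `C[N:2]=[CH2:4]`, and the product `C[N:2]([CH2:4][NH:7]O)[CH3:1]`. It was told which bonds change, and the level and medium. It saw no number of the calculation.

I read the drawings myself. In the one reactant N7 carries the methyl carbon C1, a hydrogen and a hydroxyl group. In the other reactant N2 is doubly bonded to C4 and carries a methyl group of its own. In the product N7 is bonded to C4, and C1 sits on N2. So N7-C4 forms. C1-N2 forms. C1-N7 breaks. C4-N2 drops to a single bond. The four reacting atoms make a ring of four at the saddle point.

Now the forecaster's reasoning. The forecaster reasoned that the addition of N7 to C4 would be the easy part of the step. It expected that bond to be well advanced at the transition state. The forecaster judged the transfer of the methyl group to be the hard part. It reasoned that a methyl carbon handed between two nitrogens inside a ring of four could not reach the backside arrangement that carbon should want for substitution. It expected C1 to be tied to both nitrogens from the same side, and it expected the breaking bond to N7 to be long there. The forecaster thought that this awkward arrangement would set the height of the barrier. It also thought that the hydroxyl group would make N7 a poorer nucleophile. For the position of the transition state, the forecaster weighed an advanced addition against an unfinished methyl transfer, and its guess was central.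

Now I turn to the calculation, geometry before anything else. The saddle point shows lengths of 1.53 Å for N7-C4 and 2.29 Å for C1-N2 and 2.03 Å for C1-N7 at the transition state. I commit to those three lengths and go on to the bond orders. One convention is needed here: by bond order is meant the Wiberg bond order in the IAO basis, by charge the IAO charge, at B3LYP-D3(BJ)/def2-SVP on the data set's geometries. The calculation gives an N7-C4 bond order of 0.87 at the transition state and a C1-N2 bond order of 0.43. For the breaking bond it gives a C1-N7 bond order of 0.46, and for the former double bond a C4-N2 bond order of 1.15. On how far each bond has come: N7-C4 has made 88% of its change in bond order, and C1-N2 has made 42% of its change in bond order. For the breaking bond, C1-N7 has made 55% of its change in bond order. I set the addition beside the methyl bonds: N7-C4 is further along than C1-N2 at the transition state, and at the transition state, N7-C4 is further along than C1-N7. As an average, the three forming and breaking bonds have made 61% of their change in bond order on average at the transition state.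

Next I need energies, and a convention for them: what follows is electronic energy at B3LYP-D3/TZVP in the gas phase wherever nothing else is named, with each barrier counted from the separate reactants, each as the data set optimised it on its own. Bond orders and charges are ours, at B3LYP-D3(BJ)/def2-SVP on the geometries of the RGD1 data set; the energies are that set's own, at B3LYP-D3/TZVP; the set assigned the saddle point to this reaction with a trained classifier, and it reports no path followed from it at a DFT level. The calculation gives a barrier in electronic energy at B3LYP-D3/TZVP in the gas phase (above the separate reactants, each as the data set optimised it on its own) that comes to 69.6 kcal/mol. For the two sides it gives a -14.7 kcal/mol reaction energy in electronic energy at B3LYP-D3/TZVP in the gas phase (between the molecules of the two sides, each as the data set optimised it on its own). For the way back it gives a reverse barrier of 84.3 kcal/mol in electronic energy at B3LYP-D3/TZVP in the gas phase (above the product as the data set optimised it on its own).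

Now the verdicts, item by item. On the forming bond of the addition: the blind forecast of 1.75 Å for N7-C4 at the transition state was 0.22 Å too long. On the breaking bond to the methyl carbon: the forecast of 2.05 Å for C1-N7 was 0.02 Å too long, which counts as a hit. On where the saddle point lies: the blind forecast that the transition state would be central does not hold: the saddle point is late. On the height of the step: the blind forecast of 46.0 kcal/mol for the barrier in electronic energy at B3LYP-D3/TZVP in the gas phase (above the separate reactants, each as the data set optimised it on its own) was 23.6 kcal/mol too low.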